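Take the bonds that have to be made and broken, and take them from the drawing: `CC(C)(C)O[C@H:2]1[CH:7]=[C:5](C)[O:3]1>>CC(C)(C)O/[CH:2]=[CH:7]/[C:5](C)=[O:3]`. Which bond is lost? O3-C2 breaks. Which bond joins two atoms that were apart? None does: C7-C2, C5-C7 and O3-C5 link the same atoms on both sides of the arrow. What changes in those three is their order. O3-C5 rises to a double bond. C7-C2 rises to a double bond. C5-C7 drops to a single bond.

Now read the reactant with me. It is a four-membered ring of three carbons and one oxygen. Walk round it. C2 carries a hydrogen and the tert-butoxy group, and it is a stereocentre as drawn. It is bonded to O3 and to C7. C7 carries one hydrogen and has a double bond to C5. C5 carries the methyl group and is bonded to O3, which closes the ring.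

And the product? Cut O3-C2 and the ring is gone, so you have an open chain: the tert-butoxy oxygen on C2, then C7, then C5, then O3 at the end. C5 is a carbonyl carbon with its methyl group, and O3 is the carbonyl oxygen, with a single neighbour. C2 and C7 are the two ends of a carbon-carbon double bond, each with one hydrogen. That double bond is drawn trans, with the tert-butoxy group on C2 across from the acetyl group on C7, and the stereocentre at C2 is gone. Check your atoms: no atom enters or leaves, so the two structures are isomers.

What the drawing leaves open is the height of the pass between them. How high is it?

Each number in a solvent rests on single points at the gas-phase geometries, in electronic energy at B3LYP-D3(BJ)/def2-SVP, and is set against the gas phase; the barrier is counted from the minimum at the reactant end of the path; up to 0.5 kcal/mol counts as about the same. For this ring opening the calculation gives a barrier of 10.2 kcal/mol in the gas phase. Acetonitrile lowers the barrier by 2.1 kcal/mol in the conductor-like model and lowers it by 2.0 kcal/mol in SMD. Toluene lowers the barrier by 1.2 kcal/mol in the conductor-like model and lowers it by 0.9 kcal/mol in SMD. Acetonitrile leaves the barrier 0.9 kcal/mol below where toluene leaves it, both in the conductor-like model. Charges are IAO charges. The labelled atoms are the ring atoms of the reactant as drawn, C2, O3, C5 and C7: O3-C2 breaks, O3-C5 rises to a double bond, C7-C2 rises to a double bond, and C5-C7 drops to a single bond. At the transition state the labelled atoms bear 0.21 e more charge, signs aside, than at the reactant end of the path. In every 100 steps computed alike whose labelled atoms bear over 0.10 e more charge, signs aside, at the transition state, acetonitrile in the conductor-like model lowers the barrier in 64, raises it in 16 and leaves it about the same in 20: this step belongs to the 64 with the lower barrier; in SMD acetonitrile lowers this step's barrier.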